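Take the reacting atoms one by one, and take them from the drawing: `C/[N+:1]([CH2-:5])=[CH:4]/C#N.N#C[C:6]#[CH:7]>>C[N:1]1[CH2:5][C:6](C#N)=[CH:7][C@H:4]1C#N`. The step drawn here, read from left to right, is a 1,3-dipolar cycloaddition of an azomethine ylide to an alkyne.

What sits on the ylide? Its three reacting atoms run C5, N1, C4. C5 is a methylene end, with two hydrogens and the formal negative charge. N1, next to both of these carbons, bears the formal positive charge and a methyl group, and it stands in a double bond to C4. C4 bears one hydrogen and a cyano group. The two ends of the ylide differ as drawn: a methylene on one side, a carbon with a cyano group on the other.

And the alkyne? Its two reacting atoms are C6 and C7, joined by the triple bond. C6 bears a cyano group, and C7 bears one hydrogen. Here too the two ends differ as drawn.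

Which atom goes to which? You read that from the product. C4 is bonded to C7, and C5 is bonded to C6. Look at what that pairs: the ylide carbon with the cyano group meets the alkyne carbon with the hydrogen, and the methylene end meets the alkyne carbon with the cyano group. Two bonds form, then: C4-C7 and C5-C6. C7-C6 drops to a double bond.

What does the product look like? It is a five-membered ring of one nitrogen and four carbons. Walk round it from N1: C5, C6, C7, C4, and back to N1. The methyl group stays on N1. Both cyano groups stay on their carbons, C4 and C6, with C7 between them in the ring. C5 keeps its two hydrogens, and C4 keeps its hydrogen and is drawn as a stereocentre. The formal charges of the ylide are gone: N1 carries three single bonds, and the product has no charged atom.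

A path runs from the saddle point of this step down to both ends. How far have C4-C7 and C5-C6 come at that saddle point?

A bond's progress is the share made of its change in Wiberg bond order from end to end of the path; the energies, electronic, in the gas phase, at B3LYP-D3(BJ)/def2-SVP, count from the complex of the two partners. 5.6 kcal/mol is the barrier, -63.2 kcal/mol the reaction energy. At the saddle point C4-C7 measures 2.35 Å (bond order 0.26) and C5-C6 measures 2.53 Å (bond order 0.18). On the mean the two forming bonds have come 22% of their way at the saddle point; the 123 steps of its class computed alike show a median of 21%, eight of ten between 15% and 23%: this step lies at the upper edge of that span, within a point of its end. Up to a reaction energy of -67.2 kcal/mol, their median, these steps make up the more downhill half, with saddle points at a median of 19%; the other half at 22%: in this class the bonds have come less far at the saddle points of the more downhill steps; this step is of the less downhill half. Beside two other classes computed alike, from the most downhill on, each with its median reaction energy and the median of how far the bonds have come at its saddle points: this step's class, 123 steps: -67.2 kcal/mol, 21%; a propargyl Claisen-type [3,3]-sigmatropic rearrangement to an allene, 120 steps: -24.9 kcal/mol, 38%; a [2+2] cycloreversion of a beta-lactone to a ketene and a carbonyl compound, 143 steps: +25.4 kcal/mol, 62%. In this step's class the bonds have come within 6 points of the class's median in eight of ten or more of the steps: so much to allow for on a next step of the class; less far the more downhill that next step is.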